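`C1CC1[C@H:6]1[CH:2]=[N:9][CH2:4]1`

One swap separates the two structures: the group on C6 is cyclopropyl in `[CH:2]1=[N:9][CH2:4][C@H:6]1C1CC1` and isopropyl in `CC(C)[C@H:6]1[CH:2]=[N:9][CH2:4]1`. Both groups attach to C6 through a carbon carrying one hydrogen. The two outer carbons of that group are bonded to each other in the cyclopropyl group and stand as two separate methyl groups in the isopropyl group. Everything else is identical.

The core of each molecule is a drawn ring of four atoms: C6, C2, N9 and C4, with a double bond between C2 and N9. The step is a ring opening, `C1CC1[C@H:6]1[CH:2]=[N:9][CH2:4]1>>C1CC1/[CH:6]=[CH:2]/[N:9]=[CH2:4]` for the cyclopropyl member and `CC(C)[C@H:6]1[CH:2]=[N:9][CH2:4]1>>CC(C)/[CH:6]=[CH:2]/[N:9]=[CH2:4]` for the isopropyl member. Reading off the drawings, C6-C4 breaks, C6-C2 rises to a double bond, N9-C4 rises to a double bond, and C2-N9 drops to a single bond. The product is an open chain with two double bonds joined through C2-N9. The varied group therefore sits directly on a reacting atom: C6 gives up its bond to C4, and its bond to C2 gains double-bond character.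

Questions for this pair. What does swapping the group do to the barrier? Where on the path does each saddle point lie? Is C6-C4, the bond at the varied carbon, stretched to a different length in the two saddle points? And how do the two openings end?

Barrier to begin with, and the convention for all energies in these notes: the level is ωB97M-V/def2-TZVP//B3LYP-D3(BJ)/def2-SVP in the gas phase and the energies are given in electronic energy, unless something else is named; a barrier is counted from the reactant at its lowest located minimum. On the swap itself, from the isopropyl member to the cyclopropyl member the barrier in electronic energy above the reactant at its lowest located minimum at ωB97M-V/def2-TZVP//B3LYP-D3(BJ)/def2-SVP in the gas phase goes down by 2.4 kcal/mol, from 36.2 kcal/mol to 33.8 kcal/mol.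

Now to the saddle points of the two members, with a note for reading any talk of bonds there: bond orders are Wiberg bond orders in the IAO basis, at B3LYP-D3(BJ)/def2-SVP. Along the path from ring to chain, the transition state is central in both members.

The bond to look at next is the one attached to the varied carbon, C6-C4. In the optimised structures, C6-C4 at the transition state of the isopropyl member, 2.12 Å, and that bond at the transition state of the cyclopropyl member, 2.11 Å, are about the same.

Then the far end of the step, the open chains against their rings: the reaction energy in electronic energy between the separate, relaxed molecules of the two sides at ωB97M-V/def2-TZVP//B3LYP-D3(BJ)/def2-SVP in the gas phase for the isopropyl member, -4.3 kcal/mol, is higher than that for the cyclopropyl member, -5.8 kcal/mol.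

Finally, to set beside the two barriers near the top of these notes: the barrier in electronic energy above the reactant at its lowest located minimum at B3LYP-D3(BJ)/def2-SVP in the gas phase for the cyclopropyl member, 30.4 kcal/mol, is lower than that for the isopropyl member, 33.2 kcal/mol.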